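What does the step `[F:9][C:5][F:6].CC(C)(c1cccc(C#N)c1)[C:4]#[CH:8]>>CC(C)(c1cccc(C#N)c1)[C:4]1=[CH:8][C@@:5]1([F:9])[F:6]` make and lose at its labelled atoms, and what is each molecule on its two sides? Two bonds have to be made, C5-C8 and C5-C4, and the drawing shows none that has to break outright. The bond C8-C4 is drawn triple on the left and double on the right. The step drawn here, read from left to right, is an addition of a singlet carbene to an alkyne (a cyclopropene forms).

The left side holds two molecules. The carbene is a single carbon, C5, with two bonds, one to F6 and one to F9; it carries no hydrogen and no formal charge. Its partner has a terminal carbon-carbon triple bond: C8 carries a hydrogen, and C4 is bonded to a carbon that bears two methyl groups and a benzene ring. That benzene ring has a cyano group meta to the point of attachment. The right side holds one molecule, with a three-membered ring made of C4, C5 and C8. C5 has four bonds there, two to the ring carbons C4 and C8 and two to the fluorines F6 and F9. On the ring, C8 bears one hydrogen and C4 bears the carbon with the two methyl groups and the benzene ring. The two reactant molecules hold the same atoms as the product, so the step has no by-product.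

The energies are electronic, in the gas phase; a reaction energy is the difference between the separate, relaxed molecules of the two sides; both levels are run on one set of geometries, from B3LYP-D3(BJ)/def2-SVP. For this step the calculation gives a reaction energy of -54.8 kcal/mol at B3LYP/def2-SVP and of -58.6 kcal/mol at B3LYP-D3(BJ)/def2-SVP: the reaction energy shifts by -3.8 kcal/mol. Over 239 counted steps of this class, the median shift is -4.7 kcal/mol, with eight of ten between -7.8 kcal/mol and -3.3 kcal/mol; this step, one of those counted, lies inside that span. For a further step in this class, the reaction energy at B3LYP-D3(BJ)/def2-SVP is estimated as the one at B3LYP/def2-SVP less 4.7 kcal/mol; the margin is 3.1 kcal/mol, as far as that span reaches from the median; the margin tells how well the one level can stand in for the other in this class, not how accurate either is. For this step the rule yields -54.8 kcal/mol less 4.7 kcal/mol, that is -59.5 kcal/mol, where B3LYP-D3(BJ)/def2-SVP gives -58.6 kcal/mol, a gap of 0.9 kcal/mol, inside the margin. On the same geometries the more reliable ωB97M-V/def2-TZVP gives this step a reaction energy of -51.0 kcal/mol.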